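`F[C:3]1=[CH:4][CH2:7][N:2]=[N:9][CH2:5]1`

A fluorine atom stands on C3 of the six-membered ring in `F[C:3]1=[CH:4][CH2:7][N:2]=[N:9][CH2:5]1>>F[C:3]([CH:4]=[CH2:7])=[CH2:5].[N:2]#[N:9]`, C4 bears one hydrogen, and the methylene carbons C5 and C7 each bear two hydrogens and a bond to nitrogen. The step drawn here, read from left to right, is a retro-Diels-Alder loss of dinitrogen from a 3,6-dihydropyridazine to a diene. The reactant holds four ring carbons and two ring nitrogens, with one double bond between C3 and C4 and another between N2 and N9; C5 links C3 to N9, and C7 links C4 to N2. C7-N2 and C5-N9 break in this step. N2 and N9 leave as dinitrogen, `N#N`, with a triple bond between them. The four carbons remain as an open chain, `[CH2:7]=[CH:4][C:3](=[CH2:5])F`: C4-C7 rises to a double bond, C3-C5 rises to a double bond, and C3-C4 drops to a single bond. C3, the fluorine-bearing carbon, is an inner carbon of that diene, and C5 and C7 are its two methylene ends. Every structure stays as optimised in the gas phase; a solvent model changes the energy alone; the zero of every barrier is the reactant at its lowest located minimum; the level is B3LYP-D3(BJ)/def2-SVP throughout, and the kind of energy is electronic. This step's barrier stands at 11.1 kcal/mol in a conductor-like polarizable continuum model of acetonitrile and at 11.9 kcal/mol in the SMD (solvation model based on density) continuum model of acetonitrile: a change of +0.8 kcal/mol. Across the 345 steps counted in this class, this change of model moves the barrier by +0.7 kcal/mol in the median; +0.5 kcal/mol to +0.9 kcal/mol covers eight of ten steps; this step is one of the counted; it lies within that span. Should a further step of the class come up, to get the barrier in the SMD model of acetonitrile, add 0.7 kcal/mol to the one in the conductor-like model of acetonitrile, plus or minus 0.2 kcal/mol, the span's greatest distance from the median; the margin takes up the spread of the shift: how near a continuum model comes to a real solvent is another matter. Carried out on this step, the rule gives 11.1 kcal/mol plus 0.7 kcal/mol, that is 11.8 kcal/mol, while the SMD model of acetonitrile gives 11.9 kcal/mol, a distance of 0.1 kcal/mol, inside the margin; had nothing been added, 0.8 kcal/mol would lie between the two.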